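`C[C:6](C)=[C:1]=O.C[C:7]#[CH:2]`

Which bonds have to be made and which broken among C6, C1, C7 and C2 in `C[C:6](C)=[C:1]=O.C[C:7]#[CH:2]>>C[C:6]1(C)[C:1](=O)[C:7](C)=[CH:2]1`?

As drawn, from left to right, this step is a [2+2] cycloaddition of a ketene with an alkyne to a cyclobutenone.

Which molecules bring these atoms? The ketene `C[C:6](C)=[C:1]=O` brings C6 and C1, joined by a double bond; C6 bears two methyl groups, and C1 is the carbon that bears the oxygen. The alkyne `[CH:2]#[C:7]C` brings C7 and C2, joined by a triple bond; C7 bears one methyl group, and C2 bears one hydrogen.

Which bonds are new? C6-C2 forms, joining the carbon with two methyl groups to the hydrogen-bearing end of the alkyne. C1-C7 forms, joining the carbonyl carbon to the methyl-bearing carbon of the alkyne.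

What becomes of the multiple bonds between these atoms? C6-C1 drops to a single bond, and C7-C2, a triple bond in the alkyne, is a double bond on the product side.

What stands on the product side? The cyclobutenone `CC1=CC(C)(C)C1=O` is one molecule, with a four-membered ring of carbon atoms.

Both reaction energies are taken between the separate, relaxed molecules of the two sides, the reactant side's energy being taken off the product side's; the class is one in which two molecules become one; everything here is at B3LYP-D3(BJ)/def2-SVP in the gas phase, the geometries and harmonic frequencies too; each species counts as an ideal gas at 1 atm, 298.15 K.

For this step the calculation gives a reaction energy of -44.7 kcal/mol in electronic energy and of -29.2 kcal/mol in free energy: its correction is +15.5 kcal/mol.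

Two molecules end as one, so free motion has turned into vibration: the entropy term alone comes to +12.7 kcal/mol; zero-point energy and thermal enthalpy make up the other +2.8 kcal/mol of the correction.

Across all classes, over 22,021 computed steps in which two molecules become one (none larger than 28 non-hydrogen atoms), the correction has a median of +18.1 kcal/mol, and four in five lie between +16.1 kcal/mol and +19.7 kcal/mol; for a similar step of a class not counted here: add 18.1 kcal/mol to its electronic reaction energy; margin 2.0 kcal/mol. That margin comes from the classes counted, most of them cycloadditions, and does not hold for every class: many steps that join two molecules add only about 15 kcal/mol.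

Counting this class alone, 76 steps give a median correction of +15.9 kcal/mol, four in five between +15.0 kcal/mol and +17.3 kcal/mol; the step told here stands inside that range.

The reaction energy in free energy of a further step of this class is estimated by its electronic reaction energy plus 15.9 kcal/mol, the margin being 1.4 kcal/mol (how far that range reaches from its median); the two margins come from how far the corrections scatter; the error of the level itself is in neither.

The coarser rule, worked on this step, gives -26.6 kcal/mol where the calculation has -29.2 kcal/mol: 2.6 kcal/mol apart, outside the coarser rule's margin of 2.0 kcal/mol.

By the class's median, -44.7 kcal/mol plus 15.9 kcal/mol, the estimate for this step is -28.8 kcal/mol: a gap of 0.4 kcal/mol to the computed -29.2 kcal/mol, inside the class's margin of 1.4 kcal/mol; of the two the class's rule lands nearer.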